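The reactant `C=[C:9]1C[C:1]#[C:8][NH:2][C:5]1=C` is a six-membered ring. C1 and C8 share a triple bond inside that ring, and C8 is bonded to N2, which carries one hydrogen. N2 is bonded in turn to C5, and C5 to C9. Both C5 and C9 bear an exocyclic methylene group. A ring methylene carbon links C9 to C1.

Which bonds must change to reach `C=[C-:5][NH+:2]=[C:8]=[C:1]1C[C:9]1=C`? The new bond C9-C1 forms, and it closes a three-membered ring made of C1, C9 and the ring methylene carbon. The bond C5-C9 breaks, so the old ring opens. As drawn, C8-C1 drops to a double bond, N2-C8 rises to a double bond and N2-C5 stays single. The product is drawn with a positive formal charge on N2 and a negative one on C5. The reacting atoms C1, C8, N2, C5 and C9 form a ring of five atoms at the transition state.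

What would one expect from the structures alone? The forecaster reasoned that the bent triple bond and the push of the nitrogen lone pair toward C5 should weaken C5-C9 at the outset. It expected C5-C9 to stretch while C9 was still distant from C1, and it expected the new bond to form only once C9 had detached. The forecaster pictured two separate stages through a single saddle point. The forecaster judged the charge-separated product to be high in energy, so the transition state should lie late. The barrier was expected to be lowered by relief at the alkyne, and it was expected to be raised by the bond cleavage and the separation of charge.

Two conventions come before the numbers. For the energies, barriers are counted from the minimum at the reactant end of the path; unless something else is named they are given in electronic energy, in the gas phase, at B3LYP-D3(BJ)/def2-SVP. For the bonds, bond orders are Wiberg bond orders in the IAO basis.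

Where do C9 and C1 stand on the way up, and what has become of C5-C9 there? In the calculation, at 27% of the stretch of the path in which the bonds change the electronic energy at B3LYP-D3(BJ)/def2-SVP in the gas phase is 29.7 kcal/mol above the minimum at the reactant end of the path, with C9-C1 at 1.82 Å (bond order 0.32), C5-C9 at 1.62 Å (0.95).

What is the sequence of the two bonds? C9-C1 is half changed at 46% of the stretch of the path in which the bonds change, and C5-C9 is half changed at 63% of that stretch. Concerning that sequence, the blind forecast that C5-C9 would change before C9-C1 along the path does not hold: along the path C5-C9 lags behind C9-C1.

Does the path fall into separate parts? The forecast that the path would run in two stages does not hold: along the path the bonds change in one stage.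

Where on this stretch is the saddle point? By the computed path, the transition state lies at 77% of the stretch of the path in which the bonds change. As to its position, the blind forecast that the transition state would be late holds: judged by how far the bond changes have come, the transition state is late.

How high is the climb? The path's own top corresponds to a barrier of 65.5 kcal/mol in electronic energy above the minimum at the reactant end of the path at B3LYP-D3(BJ)/def2-SVP in the gas phase. A single-point energy on the same geometries yields a barrier of 68.1 kcal/mol in electronic energy above the minimum at the reactant end of the path at ωB97M-V/def2-TZVP//B3LYP-D3(BJ)/def2-SVP in the gas phase. On the height, the blind forecast of 28.0 kcal/mol for the barrier in electronic energy above the minimum at the reactant end of the path at B3LYP-D3(BJ)/def2-SVP in the gas phase was 37.5 kcal/mol too low.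

What remains beyond the top, where the three-membered ring is closed and the old ring is open? Near the product end, at 99% of the stretch of the path in which the bonds change the electronic energy at B3LYP-D3(BJ)/def2-SVP in the gas phase is 60.7 kcal/mol above the minimum at the reactant end of the path, with C9-C1 at 1.46 Å (bond order 1.00), C5-C9 at 2.52 Å (0.09).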